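`CO[C:5]1=[C:4](c2ccncc2)[CH2:7][N:2]=[N:8][CH2:9]1>>CO[C:5]([C:4](c1ccncc1)=[CH2:7])=[CH2:9].[N:2]#[N:8]`

`CO[C:5]1=[C:4](c2ccccn2)[CH2:7][N:2]=[N:8][CH2:9]1>>CO[C:5]([C:4](c1ccccn1)=[CH2:7])=[CH2:9].[N:2]#[N:8]`

The pair shown is made of two reactions of a single class: from left to right as drawn, a retro-Diels-Alder loss of dinitrogen from a 3,6-dihydropyridazine to a diene each time.

Same in the 4-pyridyl member and the 2-pyridyl member: one molecule on the left-hand side, two on the right-hand side. The left-hand side is a six-membered ring running C5, C4, C7, N2, N8, C9 and back to C5, with a methoxy group on C5 and with C4-C5 and N8-N2 drawn as double bonds. The right-hand side is an open-chain diene with the methoxy group on C5, plus dinitrogen, which holds N2 and N8. C7-N2 breaks and C9-N8 breaks, so the ring is gone. C7-C4 rises to a double bond, and so does C5-C9. C4-C5 drops to a single bond. N8-N2 rises to a triple bond. C7 and C9 are the methylene ends of the diene.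

The one group that changes is the pyridyl ring on C4. On each side it sits directly on an atom whose bonds change: on the six-membered ring at left, on the diene at right. What differs is the place of its ring nitrogen. In the 4-pyridyl member that nitrogen stands opposite the attachment carbon, four bonds from C4. In the 2-pyridyl member it stands next to the attachment carbon, two bonds from C4.

Reactants and products keep their gas-phase structures, and the solvent model is applied to these in a single-point calculation; right-hand side less left-hand side, taken between the separate, relaxed molecules of the two sides: that is either member's reaction energy; what is compared throughout is the electronic reaction energy at B3LYP-D3(BJ)/def2-SVP; lower means more negative or less positive, and a lower member is named only where the two differ by more than 1.0 kcal/mol.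

In the gas phase the reaction energy of the 4-pyridyl member is -33.4 kcal/mol and that of the 2-pyridyl member -30.1 kcal/mol; the two differ by 3.3 kcal/mol, with the 4-pyridyl member the lower.

The 4-pyridyl member's reaction energy in a conductor-like polarizable continuum model of toluene amounts to -30.7 kcal/mol, the 2-pyridyl member's to -28.2 kcal/mol: a difference of 2.5 kcal/mol, and the 4-pyridyl member lies lower.

Run the 2-pyridyl member's reaction forwards and the 4-pyridyl member's backwards, on paper: the energy of that exchange is the 2-pyridyl member's reaction energy less the 4-pyridyl member's.

The 4-pyridyl member's reaction energy shifts by +2.7 kcal/mol between the gas phase and the conductor-like model of toluene; the 2-pyridyl member's shifts by +1.9 kcal/mol; that takes the difference from +3.3 kcal/mol to +2.5 kcal/mol: a change of 0.8 kcal/mol.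

The count for this class covers 315 pairs built from 253 reactions: 0.2 kcal/mol is the median size of a difference's change, 1.7 kcal/mol that of a reaction energy's shift; in eight pairs out of ten the change is 0.4 kcal/mol or less; a lower member is named in the gas phase in 240 pairs; in the conductor-like model of toluene that member stays lower in 233, gives way in none, and the call is too close in 7; this pair is part of that count.

If the pair is a new one of this class, take the difference in the conductor-like model of toluene to be its value in the gas phase: within 0.4 kcal/mol of that value eight times out of ten; the lower member stays the lower in 233 of 240 pairs that can be ranked; the 0.2 kcal/mol of a difference compares with 1.7 kcal/mol for a reaction energy on its own: at least double; the accuracy of the continuum model is not what these counts test.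

In this pair the difference changes by 0.8 kcal/mol, outside the rule's 0.4 kcal/mol; the 4-pyridyl member stays the lower member, in the gas phase and in the conductor-like model of toluene.

How often such an estimate holds was counted on some computed cases of the class; for further cases it may hold less often.

The gas-phase reaction energies are better taken from ωB97M-V/def2-TZVP, which on the same geometries gives -40.3 kcal/mol for the 4-pyridyl member and -38.1 kcal/mol for the 2-pyridyl member.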